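Which bonds have to be made, and which broken, between the labelled atoms of `C[N:4]=[N+:6]=[N-:1].c1coc(C[C:7]#[CH:2])n1>>C[n:4]1[n:6][n:1][cH:2][c:7]1Cc1ncco1`?

As drawn, from left to right, this step is a 1,3-dipolar cycloaddition of an azide to an alkyne.

What are the two molecules on the left? The first, `C[N:4]=[N+:6]=[N-:1]`, is methyl azide: a chain of three nitrogens, with the methyl group on N4, the formal positive charge on the central N6 and the formal negative charge on the terminal N1. The second, `c1coc(C[C:7]#[CH:2])n1`, is an alkyne. Its terminal carbon C2 carries a hydrogen, and its inner carbon C7 carries a methylene group, which links it to an oxazole ring at the ring carbon between oxygen and nitrogen.

What stands on the right? The product `C[n:4]1[n:6][n:1][cH:2][c:7]1Cc1ncco1` is a single molecule with a new five-membered ring, a triazole, made of N4, N6, N1, C2 and C7.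

Which bonds are new? N4-C7 forms, joining the nitrogen with the methyl group to the carbon with the methylene group, and these two substituents stand on neighbouring ring atoms. N1-C2 forms, joining the terminal nitrogen to the carbon with the hydrogen.

Which bonds are gone? No bond breaks in the drawing. The triple bond C7-C2 and the azide bonds N4-N6 and N6-N1 are ring bonds on the right, and the formal charges on N6 and N1 are gone.

The two reaction energies told here are taken between the separate, relaxed molecules of the two sides, as the product side's energy less the reactant side's; the class is one in which two molecules become one; the level is B3LYP-D3(BJ)/def2-SVP in the gas phase, for geometries and harmonic frequencies too.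

The correction of this step is +5.5 kcal/mol: its reaction energy is -78.2 kcal/mol in electronic energy and -72.7 kcal/mol with zero-point energy.

The correction is a change in zero-point energy, the energy that every vibration keeps even at absolute zero: one molecule made from two has more vibrations than the two had together.

Over 22,029 computed steps of every class in which two molecules become one (up to 28 non-hydrogen atoms), the corrections centre on a median of +4.5 kcal/mol, with four in five between +3.4 kcal/mol and +5.6 kcal/mol; for a similar step of a class not counted here: add 4.5 kcal/mol to its electronic reaction energy; margin 1.1 kcal/mol. That margin comes from the classes counted, most of them cycloadditions, and holds less often outside them.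

Narrowed to this class (427 counted steps) the median correction is +4.9 kcal/mol and four in five fall between +4.3 kcal/mol and +5.3 kcal/mol; this step's own correction lies over that range.

The class's rule gives a further step's reaction energy with zero-point energy as its electronic reaction energy plus 4.9 kcal/mol, give or take 0.6 kcal/mol, as far as that range reaches from the median; the two margins come from how far the corrections scatter; the error of the level itself is in neither.

On this step the coarser rule gives -73.7 kcal/mol against -72.7 kcal/mol computed: 1.0 kcal/mol apart, inside the coarser rule's margin of 1.1 kcal/mol.

The class's rule, worked likewise: -78.2 kcal/mol plus 4.9 kcal/mol gives -73.3 kcal/mol, 0.6 kcal/mol from the computed -72.7 kcal/mol, inside the class's margin of 0.6 kcal/mol; of the two the class's rule lands nearer; a step beyond the end of the class's range that lies nearer the median can still lie inside the class's margin, which is that range's longer side.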